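Start with what you can see in the drawing. In `[CH2:2]=[C:4]=O`, C2 is a methylene end with two hydrogens, and C4 next to it carries the oxygen. In `C[C:5](=[C:3]=O)C(C)C`, C3 carries the oxygen, and C5 next to it carries a methyl group and an isopropyl group.

As drawn, from left to right, this step is a [2+2] cycloaddition of two ketenes to a cyclobutane-1,3-dione.

Now read off the bonds. C2-C3 forms between the methylene end of one molecule and the oxygen-bearing carbon of the other, and C4-C5 forms between the remaining two carbons. C2-C4 drops to a single bond, and C5-C3 drops to a single bond. The drawn `CC(C)C1(C)C(=O)CC1=O` has a four-membered ring with two carbonyl groups.

What would you expect from this drawing alone? The forecaster reasoned that a ketene would be a polarised cumulene with a nucleophilic terminal carbon and an electrophilic central carbon. It reasoned that C2 would be the most accessible nucleophile and that C3 would be the best electrophile. The path should therefore begin with C2-C3. The forecaster argued that C4-C5 would have to form at a carbon carrying a methyl group and an isopropyl group. It expected C4-C5 to trail C2-C3 and to close only once C2-C3 was largely made. The forecaster concluded that the path should run in two stages, the first mostly C2-C3 formation and the second mostly C4-C5 closure. The forecaster judged that the transition state would be central, with the first bond partly made and the second hardly begun. The forecaster argued that ketenes should combine readily, but that the alkyl groups on C5 would make C3 a weaker electrophile and would add cost to the closing step. The barrier should come from the balance of those two effects.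

Now follow the path itself. The level is B3LYP-D3(BJ)/def2-SVP in the gas phase and the energies are given in electronic energy, unless something else is named; a barrier is counted from the complex of the two partners. Bond orders are Wiberg bond orders in the IAO basis.

Which atoms should you watch? Keep your eye on the pair C2 and C3 and on the pair C4 and C5. At 25% of the stretch of the path in which the bonds change the electronic energy at B3LYP-D3(BJ)/def2-SVP in the gas phase is 24.0 kcal/mol above the complex of the two partners, with C2-C3 at 1.76 Å (bond order 0.59), C4-C5 at 2.85 Å (0.09).

Where does the saddle point lie? The transition state comes at 31% of the stretch of the path in which the bonds change. And how high is it? The calculation finds a barrier of 24.3 kcal/mol in electronic energy above the complex of the two partners at B3LYP-D3(BJ)/def2-SVP in the gas phase. Beside it stands a barrier of 26.5 kcal/mol in electronic energy above the complex of the two partners at ωB97M-V/def2-TZVP//B3LYP-D3(BJ)/def2-SVP in the gas phase. On the height, the blind forecast of 22.0 kcal/mol for the barrier in electronic energy above the complex of the two partners at B3LYP-D3(BJ)/def2-SVP in the gas phase was 2.3 kcal/mol too low. The blind forecast that the transition state would be central holds: judged by how far the bond changes have come, the transition state is central.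

Do the two bonds change together or one after the other? To put them side by side, C2-C3 reaches half of its change at 21% of the stretch of the path in which the bonds change, and C4-C5 reaches half of its change at 59% of that stretch. Turning to the sequence, the blind forecast that C2-C3 would change before C4-C5 along the path holds: along the path C2-C3 changes before C4-C5. The forecast that the path would run in two stages does not hold: the path runs in one stage.

Now stay with the same two bonds on the other side of the saddle point. At 50% of the stretch of the path in which the bonds change the electronic energy at B3LYP-D3(BJ)/def2-SVP in the gas phase is 20.7 kcal/mol above the complex of the two partners, with C2-C3 at 1.57 Å (bond order 0.87), C4-C5 at 2.37 Å (0.38). At 50% of that stretch the path is not yet at its end: the energy there lies 44.7 kcal/mol above the minimum at the product end of the path. The step has a reaction energy in electronic energy between the minima at the two ends of the path at B3LYP-D3(BJ)/def2-SVP in the gas phase that comes to -24.0 kcal/mol.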